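The groups next to the metal come first, in this step between a ruthenium hydride complex and a tetralone carrying an oxazolidinone: `CC(=O)NC[C@H]1CN(c2ccc3c(c2)CCC[C:3]3=[O:6])C(=O)O1.[RuH:1]<-1<-2<-3<-4<-5<-6([O]CC[NH:4]6C)<-[cH]6[c]5([cH]4[c]1(C)[cH]2[c]63C)C>>CC(=O)NC[C@H]1CN(c2ccc3c(c2)CCC[C@H:3]3[OH:6])C(=O)O1.[Ru:1]<-1<-2<-3<-4<-56(<-[c]7([cH]5[c]4([cH]1[c]2(C)[cH]73)C)C)[N:4](CC[O]6)C`. The ligands of Ru1 at the start include mesitylene and an amino alkoxide. H1 sits on Ru1, while N4 holds H4 and a methyl group. C3 and O6 make up the ketone of the tetralone, and the aryl ring of that tetralone carries the oxazolidinone through its ring nitrogen. What happens here is the reduction of a carbonyl group by a ruthenium hydride and the amine bound beside it. By the drawing, C3-H1 and O6-H4 form, and Ru1-H1 and N4-H4 break. Energies and structures rest on a neural network potential named OrbMol v2. At the start and at the end the two molecules form one complex.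

The forecaster was given the structures, the type of step, the method and a remark on the start, and no number. The forecaster reasoned that the hydride on the metal and the polarised proton on N4 let the ketone take both in one ring-shaped passage without attaching to ruthenium. It judged that the alkoxide arm and the electron-rich mesitylene made the hydride strongly donating, and that N4 helped stabilise the amido product by donating into the emptied metal site. It reasoned that the ketone was less eager, as C3 is conjugated with the fused aryl ring and the oxazolidinone nitrogen pushes density into the carbonyl, though the same push made O6 a better acceptor for H4. It judged the tetralone ring fairly unhindered, expected a stabilising contact between the arene hydrogens and the aryl ring to favour the saddle point, and settled on a modest barrier. It expected a mildly uphill step, with a hydride and a conjugated carbonyl giving way to a strained amide, partly offset by the new alcohol hydrogen bond to N4. It reasoned that the saddle point came somewhat late for the hydride, with H1 about midway and the proton lagging behind.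

Now the calculation. OrbMol v2 was fitted to ωB97M-V/def2-TZVPD; a small network trained at that level on like steps corrected its electronic energies. The electronic energies hold no zero-point energy, while a hydrogen moves in this step. Values are gas-phase electronic energy, measured from the starting minimum. The calculation found a climb of 22.5 kcal/mol to the saddle point. The barrier counts from a single arrangement and conformer of the partners, and a lower one is not ruled out. The guess for the barrier, 9.0 kcal/mol, ended up 13.5 kcal/mol too low. The end lies 9.6 kcal/mol above the start, and on the end minus the start the forecaster said 4.0 kcal/mol, which is 5.6 kcal/mol too low.

Next comes the geometry, with H1 first. The hydride still bridges metal and carbon at the transition state, nearer to carbon, while the proton is on the move. At the top C3-H1 comes to 1.23 Å, and for C3-H1 in the transition structure the guess came to 1.58 Å, 0.35 Å too long. Ru1-H1 stands at 1.99 Å at the top, and the guess for Ru1-H1 in the transition structure, 1.74 Å, lay 0.25 Å too short. Then the proton: O6-H4 is 1.38 Å at the top, and N4-H4 is 1.14 Å at the top. Two angles complete the picture: at the top the angle Ru1-H1-C3 comes to 154°, and the angle N4-H4-O6 is 172° at the top. Two further bonds belong in these notes: Ru1-N4 is 2.11 Å at the top, and O6-C3 is 1.32 Å at the top. Bond lengths at the start and the end are left out, as too few were checked. The path runs through to the alcohol, and it is less sure that no ion pair, with the hydride alone moved, lies on the way behind a saddle point of its own.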